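In `CO[C:2]1=[CH:3][C@@H:9](C)[O:8][C:7](=O)[CH2:5]1>>CO[C:2](/[CH:3]=[CH:9]/C)=[CH2:5].O=[C:7]=[O:8]`, two bonds have to break, C5-C7 and C9-O8, and no bond has to form between atoms that were apart.

The step drawn here, read from left to right, is a retro-hetero-Diels-Alder loss of carbon dioxide from a 3,6-dihydro-2-pyranone to a diene.

The reactant `CO[C:2]1=[CH:3][C@@H:9](C)[O:8][C:7](=O)[CH2:5]1` is a six-membered ring of C2, C3, C9, O8, C7 and C5. C7 is the carbonyl carbon of a ring ester, bonded to the ring oxygen O8 and to a carbonyl oxygen outside the ring. C5 is a methylene between C7 and C2. C2 carries a methoxy group and is joined to C3 by the one carbon-carbon double bond of the ring. C9 carries a methyl group and a hydrogen, and it is the one stereocentre of the ring. C7 leaves with both its oxygens as `O=[C:7]=[O:8]`, in which O8-C7 rises to a double bond. C5-C2 rises to a double bond, C3-C9 rises to a double bond, and C2-C3 drops to a single bond. The diene `[CH2:5]=[C:2](/[CH:3]=[CH:9]/C)OC` has C5 as its methylene end and C9 as the end that carries the methyl group. Its C3-C9 double bond is drawn trans, with C2 and the methyl group on opposite sides, and C9 is no longer a stereocentre.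

A barrier is counted from the reactant at its lowest located minimum; every structure stays as optimised in the gas phase; a solvent model changes the energy alone; the barriers told here are electronic energies, all at B3LYP-D3(BJ)/def2-SVP.

From the gas phase to a conductor-like polarizable continuum model of toluene this step's barrier goes from 29.4 kcal/mol to 26.9 kcal/mol; the shift with the change of medium is -2.5 kcal/mol.

Among the steps counted for the class, 493 in all, the same change of medium shifts the barrier by -1.2 kcal/mol in the median, and by -2.2 kcal/mol to -0.4 kcal/mol in eight of ten; this step is one of the counted; it lies below that span.

With a further step of the class in view, the barrier in the conductor-like model of toluene is estimated as the one in the gas phase less 1.2 kcal/mol, plus or minus 1.0 kcal/mol, the farthest that the span runs from its median; the margin tells how well the one medium's barrier can stand in for the other's, nothing on the continuum model's accuracy; more than half of the median shift is margin here (1.0 kcal/mol of 1.2 kcal/mol): the direction carries to a further step, the size much less so.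

With this step's own numbers the rule reads 29.4 kcal/mol less 1.2 kcal/mol, or 28.2 kcal/mol, and the calculation in the conductor-like model of toluene has 26.9 kcal/mol, so that 1.3 kcal/mol lies between the two, outside the margin; had nothing been taken off, 2.5 kcal/mol would lie between the two.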